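`C[C:6]#[N+:5][O-:8].C/[N:7]=[CH:4]/CC(F)(F)F`

What does putting a methyl group on C6 in place of a hydrogen do to this reaction?

Begin with the bonds, and take your time over the drawing. In `C[C:6]#[N+:5][O-:8].C/[N:7]=[CH:4]/CC(F)(F)F>>C[C:6]1=[N:5][O:8][C@@H:4](CC(F)(F)F)[N:7]1C` two new bonds have to be made, C6-N7 and O8-C4, while C6-N5 drops from a triple to a double bond and N7-C4 drops to a single bond. No bond is drawn as breaking outright. Follow the atoms round the product: C6, N5, O8, C4, N7 and back to C6, a ring of five atoms. C4 keeps its side chain with the trifluoromethyl group, and N7 keeps its own methyl group, which is there in both members.

The other member starts from `[CH:6]#[N+:5][O-:8]` in place of `C[C:6]#[N+:5][O-:8]`, with the same partner, `C/[N:7]=[CH:4]/CC(F)(F)F`. The one change therefore sits directly on C6, an atom that gains a bond in this step, the new bond C6-N7. That leaves three things open. What does the group do to the barrier? What does it do to the charge on the atoms of that new bond? How evenly do the bonds change in each member?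

Take the barrier, for which we need energies. What follows is electronic energy at ωB97M-V/def2-TZVP on geometries from B3LYP-D3(BJ)/def2-SVP in the gas phase wherever nothing else is named, with each barrier counted from the separated molecules. Going from the hydrogen member to the methyl member lowers the barrier in electronic energy above the separated molecules at ωB97M-V/def2-TZVP//B3LYP-D3(BJ)/def2-SVP in the gas phase by 2.2 kcal/mol, from 13.1 kcal/mol to 10.9 kcal/mol.

Now look at each transition state, beginning at the atom that carries the group. The charges are IAO charges and the bond orders are of Wiberg's kind, in the IAO basis, at B3LYP-D3(BJ)/def2-SVP. At C6, the charge on C6 at the transition state of the methyl member, 0.09 e, is more positive than that at the transition state of the hydrogen member, -0.10 e. The partner atom in that new bond is N7, and there the charge on N7 at the transition state of the methyl member, -0.23 e, is more negative than that at the transition state of the hydrogen member, -0.20 e. How evenly do the bonds change? The synchronicity at the transition state of the methyl member, 0.78, is larger than that at the transition state of the hydrogen member, 0.66. Turn next to O8 and C4, the atoms of the other new bond, and to the progress of both new bonds: the two members are about the same in the mean share of their change in bond order that the two forming bonds have made, the charge on O8 and the charge on C4, all at the transition state.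

Where on the path does each saddle point sit? The transition state is early in both members. And where does the step end? The reaction energy in electronic energy between the separate, relaxed molecules of the two sides at ωB97M-V/def2-TZVP//B3LYP-D3(BJ)/def2-SVP in the gas phase for the hydrogen member, -44.5 kcal/mol, and that for the methyl member, -45.5 kcal/mol, are about the same.

Finally, the barrier again, from the method that made the geometries: the barrier in electronic energy above the separated molecules at B3LYP-D3(BJ)/def2-SVP in the gas phase for the hydrogen member, 9.0 kcal/mol, is higher than that for the methyl member, 7.4 kcal/mol.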